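Notes on one pair, to reread later.

`c1ccc([C:2]#[N+:1][N-:3][C:6](c2cccnc2)=[CH2:8])cc1>>c1ccc([C:2]2=[N:1][N:3]=[C:6](c3cccnc3)[CH2:8]2)cc1`

`COC(OC)[C:6](=[CH2:8])[N-:3][N+:1]#[C:2]c1ccccc1>>COC(OC)[C:6]1=[N:3][N:1]=[C:2](c2ccccc2)[CH2:8]1`

Taken from left to right as drawn, the one reaction is a 1,5-electrocyclisation of an N-vinyl nitrile imine and so is the other.

Same in both the 3-pyridyl member and the dimethoxymethyl member: a phenyl group on C2, and the chain C2, N1, N3, C6, C8, which ends in a methylene carbon, C8. The left-hand side of each is an open-chain nitrile imine. C2 is triply bonded to N1, N1 carries a formal plus charge, N3 carries a formal minus charge, and C6 is doubly bonded to C8. The right-hand side of each is a neutral five-membered ring made of C2, N1, N3, C6 and C8, with no formal charges.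

Bond changes are alike in both members. New on the right-hand side: C2-C8, the bond that closes the ring. C2-N1 is triple on the left-hand side and double on the right-hand side. N3-C6 rises to a double bond. C6-C8 drops to a single bond. No pair of atoms loses its bond altogether.

The one changed group is the substituent on C6: a 3-pyridyl ring in the 3-pyridyl member, a dimethoxymethyl group in the dimethoxymethyl member. On the left-hand side it sits directly on C6, one of the atoms whose bonds change, there the alkene carbon bonded to N3 and C8. On the right-hand side it sits on that same atom, now a ring atom between N3 and C8.

The structures of reactants and products were optimised once, at B3LYP-D3(BJ)/def2-SVP, and their harmonic frequencies come from that level too; which member has the lower, that is the more negative, reaction energy is said only for differences above 1.0 kcal/mol; for both members the reaction energy is taken between the reactant and the product, each at its lowest located minimum, right-hand side less left-hand side; what is compared throughout is the reaction energy at B3LYP-D3(BJ)/def2-SVP in the gas phase; in the zero-point-corrected energy each molecule's electronic energy is raised by the zero-point energy of its harmonic vibrations.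

For the reaction energy in electronic energy the calculation returns -41.9 kcal/mol for the 3-pyridyl member and -40.3 kcal/mol for the dimethoxymethyl member; the two differ by 1.6 kcal/mol, with the 3-pyridyl member the lower.

In the zero-point-corrected energy the 3-pyridyl member shows a reaction energy of -40.3 kcal/mol, the dimethoxymethyl member one of -38.8 kcal/mol: a difference of 1.5 kcal/mol, and the 3-pyridyl member lies lower.

The difference, the dimethoxymethyl member's reaction energy less the 3-pyridyl member's, is itself a reaction energy: that of a formal exchange, the dimethoxymethyl member's reaction run forwards and the 3-pyridyl member's run backwards.

The shifts from electronic energy to the zero-point-corrected energy are +1.6 kcal/mol (the 3-pyridyl member) and +1.5 kcal/mol (the dimethoxymethyl member); with its sign, the difference is +1.6 kcal/mol before and +1.5 kcal/mol after the change, 0.1 kcal/mol apart.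

The count for this class covers 86 pairs built from 59 reactions: this change of the kind of energy shifts a reaction energy by 1.6 kcal/mol and the difference within a pair by 0.1 kcal/mol, median sizes; in eight pairs out of ten the difference changes by at most 0.2 kcal/mol; ranking is possible in electronic energy for 54 pairs: in the zero-point-corrected energy the ranking comes out the same in 52, opposite in none, too close to call in 2; this pair was itself counted.

Looking ahead to the next pair of this class, the difference in electronic energy serves as the estimate in the zero-point-corrected energy, to within 0.2 kcal/mol eight times out of ten; of the 54 ranked pairs the ranking survives in 52; the 0.1 kcal/mol of a difference compares with 1.6 kcal/mol for a reaction energy on its own: at least double; the 0.2 kcal/mol reflects how the differences scatter, not how accurate the harmonic treatment is.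

This pair's own difference changes by 0.1 kcal/mol between the two settings, within the rule's 0.2 kcal/mol; the ranking is the same both times: the 3-pyridyl member lies lower in electronic energy and in the zero-point-corrected energy.

How often such an estimate holds was counted on some computed cases of the class; for further cases it may hold less often.

The electronic reaction energies are better taken from ωB97M-V/def2-TZVP, which on the same geometries gives -52.4 kcal/mol for the 3-pyridyl member and -51.7 kcal/mol for the dimethoxymethyl member.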